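Let us draw the two partners on the board and read them before we say anything about energy. One partner is `C/[N+:9]([O-:3])=[CH:4]/C1CC1`. C4 carries a cyclopropyl group and one hydrogen, and a double bond joins it to N9. N9 carries a methyl group and is also bound to O3, with a positive formal charge on N9 and a negative formal charge on O3. The other partner is `CS[C:8]#[C:2]C`. Here C8 and C2 share a triple bond, C8 carries the methylthio group, and C2 carries a methyl group.

Each partner offers us two reacting atoms. On one side we have C4 and O3, the two ends of a three-atom unit with N9 in the middle. On the other side we have C8 and C2. There are two ways to join these ends.

One way is `C/[N+:9]([O-:3])=[CH:4]/C1CC1.CS[C:8]#[C:2]C>>CS[C:8]1=[C:2](C)[C@@H:4](C2CC2)[N:9](C)[O:3]1`. Here C4-C2 forms and O3-C8 forms, and the methylthio-bearing carbon ends up bound to oxygen. The other way is `C/[N+:9]([O-:3])=[CH:4]/C1CC1.CS[C:8]#[C:2]C>>CS[C:8]1=[C:2](C)[O:3][N:9](C)[C@H:4]1C1CC1`. Here C4-C8 forms and O3-C2 forms, and the methylthio-bearing carbon ends up bound to carbon. Both drawings close a five-membered ring from the same five atoms: C4, N9, O3, C2 and C8. In both products C4-N9 drops to a single bond and C2-C8 drops to a double bond. All that separates the two drawings is which alkyne carbon meets which end.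

What would one guess from the drawing alone? The forecaster reasoned that the filled orbital of the alkyne would interact with the empty orbital of the other partner. It reasoned that this empty orbital would be concentrated on C4. The forecaster thought that the sulfur lone pair would push density onto C2 at the far end of the triple bond. The forecaster expected that matching the large lobes would pair C4 with C2 and O3 with C8. The forecaster assumed that the carbon-carbon bond would run ahead of the carbon-oxygen bond. It argued that the carbon waiting for oxygen would be left electron-poor and that sulfur could donate its lone pair to that carbon only if this carbon were C8. The cyclopropyl group on C4 should prefer the methyl group on C2 as a neighbour over the methylthio group on C8. The forecaster expected that the path with the methylthio-bearing carbon at oxygen would have the lower barrier and guessed the size of the gap as well.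

The setting, unless another is named: electronic energy, ωB97M-V/def2-TZVP//B3LYP-D3(BJ)/def2-SVP, the gas phase, with a barrier measured from the separated molecules. The order of the two barriers: the blind forecast that the methylthio-bearing carbon at oxygen path would have the lower barrier does not hold: the barrier in electronic energy above the separated molecules at ωB97M-V/def2-TZVP//B3LYP-D3(BJ)/def2-SVP in the gas phase on the methylthio-bearing carbon at oxygen path, 14.9 kcal/mol, is higher than that on the methylthio-bearing carbon at carbon path, 11.0 kcal/mol. The blind forecast of 3.0 kcal/mol for the gap by which the methylthio-bearing carbon at oxygen path would lie below the other, both barriers taken in electronic energy above the separated molecules at ωB97M-V/def2-TZVP//B3LYP-D3(BJ)/def2-SVP in the gas phase, came out 6.9 kcal/mol too large.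

Now we go to the saddle points. By bond order is meant the Wiberg bond order in the IAO basis, at B3LYP-D3(BJ)/def2-SVP. On each path we ask how far the new bonds have come. We begin with the methylthio-bearing carbon at oxygen path, where the new bonds are C4-C2 and O3-C8. C4-C2 has covered 36% of the way to its product bond order at the transition state of the methylthio-bearing carbon at oxygen path, and O3-C8 has covered 24% of the way to its product bond order.

We turn to the methylthio-bearing carbon at carbon path, where the new bonds are C4-C8 and O3-C2. C4-C8 has covered 30% of the way to its product bond order at the transition state of the methylthio-bearing carbon at carbon path, and O3-C2 has covered 30% of the way to its product bond order. At the transition state of the methylthio-bearing carbon at carbon path, O3-C2 and C4-C8 are about equally far along.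

With both paths on the board, the methylthio-bearing carbon at carbon path is favoured over the methylthio-bearing carbon at oxygen path, of the paths computed. In numbers, the barrier in electronic energy above the separated molecules at ωB97M-V/def2-TZVP//B3LYP-D3(BJ)/def2-SVP in the gas phase of the methylthio-bearing carbon at oxygen path lies 3.9 kcal/mol above that of the methylthio-bearing carbon at carbon path.

What tells the two saddle points apart? We take it one question at a time. Where along its path does each one stand? The transition state is early in both paths. How much of the change in bond order has each path made by then? The mean share of their change in bond order that the two forming bonds have made at the transition state of the methylthio-bearing carbon at carbon path, 30%, and that at the transition state of the methylthio-bearing carbon at oxygen path, 30%, are about the same. And how evenly do the two forming bonds share that change? The synchronicity at the transition state of the methylthio-bearing carbon at oxygen path, 0.80, is smaller than that at the transition state of the methylthio-bearing carbon at carbon path, 1.00.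

Next we look at the two products. The reaction energy in electronic energy between the separate, relaxed molecules of the two sides at ωB97M-V/def2-TZVP//B3LYP-D3(BJ)/def2-SVP in the gas phase on the methylthio-bearing carbon at carbon path, -52.2 kcal/mol, is lower than that on the methylthio-bearing carbon at oxygen path, -49.3 kcal/mol. A second pair of barriers goes on the board beside the ones we have: the barrier in electronic energy above the separated molecules at B3LYP-D3(BJ)/def2-SVP in the gas phase on the methylthio-bearing carbon at oxygen path, 8.8 kcal/mol, is higher than that on the methylthio-bearing carbon at carbon path, 6.4 kcal/mol.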